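`C[C:4]#[N+:8][N-:6][C:1](C(F)(F)F)=[O:3]`

Read as drawn, the groups at the reacting atoms are a methyl group on C4 and a trifluoromethyl group on C1, in the reaction `C[C:4]#[N+:8][N-:6][C:1](C(F)(F)F)=[O:3]>>C[c:4]1[n:8][n:6][c:1](C(F)(F)F)[o:3]1`. The step drawn here, read from left to right, is a ring closure of an N-acyl nitrile imine to a 1,3,4-oxadiazole.

The reactant `C[C:4]#[N+:8][N-:6][C:1](=[O:3])C(F)(F)F` is an open chain, and its reacting atoms run in the order C4, N8, N6, C1, O3. C4 carries the methyl group and is joined to N8 by a triple bond. N8 bears a formal positive charge and N6 a formal negative charge, and neither nitrogen carries a substituent outside the chain. C1 carries the trifluoromethyl group, so three fluorines stand on the carbon next to C1. C1 is joined to N6 by a single bond and to O3 by a double bond. O3 stands at the end of the chain and has no other partner.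

The product `Cc1nnc(C(F)(F)F)o1` holds the same atoms as the reactant: nothing is lost and nothing is added. It is a five-membered ring of two carbons, two adjacent nitrogens and one oxygen, and the oxygen lies between the two carbons. One ring carbon bears the methyl group and the other bears the trifluoromethyl group. The formal charges of the reactant are absent from the product.

Between the two structures, C4-O3 forms and joins the two ends of the chain. It is the one new bond of the step, and no bond is drawn as breaking. The remaining changes are changes of bond order, and they can be read from the ring written with alternating bonds. In that form, C4-N8 drops to a double bond. N6-C1 rises to a double bond. C1-O3 drops to a single bond. The methyl group stays on C4 and the trifluoromethyl group stays on C1.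

Energies are electronic, at B3LYP-D3(BJ)/def2-SVP in the gas phase, counted from the minimum at the reactant end of the path; how far a bond has come means the share made of its change in Wiberg bond order between the path's two ends. This step's barrier is 7.9 kcal/mol and its reaction energy -28.3 kcal/mol. The saddle point has C4-O3 at 2.29 Å (bond order 0.22). At the saddle point the forming bond has come 16% of its way; its class, 44 steps computed alike, has a median of 16%, with eight of ten from 16% to 17%: this step lies at the lower edge of that span, within a point of its end. These steps split at their median reaction energy, -31.9 kcal/mol: the more downhill half has its saddle points at a median of 16%, the other half at 17%: within a point of each other: in this class the two halves do not part; this step is of the less downhill half. Three classes computed alike, in the order of their median reaction energies, each with that median and with the median of how far the bonds have come at its saddle points: this step's class, 44 steps: -31.9 kcal/mol, 16%; a four-centre beta-elimination of a 2-substituted ethylsilane, 33 steps: -6.3 kcal/mol, 54%; an uncatalysed transfer of two hydrogens from an alcohol to an imine, 38 steps: +2.2 kcal/mol, 52%. On a next step of this step's class allow for one point to either side of the class's median: eight of ten or more of its steps lie within that. On the same geometries the more reliable ωB97M-V/def2-TZVP gives this step a reaction energy of -36.6 kcal/mol. At ωB97M-V/def2-TZVP the median reaction energy for this step's class would be about -41 kcal/mol in place of -31.9 kcal/mol.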